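The question: for `C[N:1](C)Cc1ccc(Cl)cc1.N#C[CH2:3][Br:8]>>C[N+:1](C)(Cc1ccc(Cl)cc1)[CH2:3]C#N.[Br-:8]`, how high is the barrier, how long are the two changing bonds at the transition state, and what does that transition state look like?

The forecaster could see the structures, the bonds that change, the level and the medium; it could see no number of the calculation. The step drawn here, read from left to right, is a Menshutkin reaction (an amine with an alkyl halide). Partner A is `C[N:1](C)Cc1ccc(Cl)cc1`, which bears N1, and partner B is `N#C[CH2:3][Br:8]`, which bears C3 and Br8. Read from the drawing, N1 carries two methyl groups and a benzyl group with a chlorine on its ring. C3 is a methylene carbon between the cyano group and Br8. N1-C3 forms and C3-Br8 breaks, so N1 ends with four bonds to carbon and the bromine leaves as an anion. The benzyl group and both methyl groups stay on N1, and the cyano group stays on C3.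

The forecaster pictured N1 attacking C3 from the side opposite Br8. The forecaster judged N1 a reasonably good nucleophile. It reasoned that the chlorine on the ring would be too remote to matter much. It expected the cyano group on C3 and the bromine as leaving group to make the step comparatively easy. It reasoned that the separation of charge along the path should keep that ease in check. From these points the forecaster inferred a figure for the free-energy barrier above the complex. The forecaster expected both partial bonds to be stretched well beyond their equilibrium lengths, and it guessed a value for each of them. The forecaster concluded that the stretching of both bonds would make the transition state central.

Now the calculation, beginning with the geometry. The path runs in one stage. On the side of the bromine, the calculation has C3-Br8 measuring 1.99 Å at the reactant end of the path, and the optimised saddle point has C3-Br8 measuring 2.40 Å at the transition state. The forecast of 2.42 Å for C3-Br8 came out 0.02 Å too long, which counts as a hit. The new bond has N1-C3 measuring 1.51 Å at the product end of the path, and the saddle point has N1-C3 measuring 2.24 Å at the transition state. The forecast of 2.10 Å for N1-C3 came out 0.14 Å too short, which counts as a hit.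

Charges are IAO charges and bond orders are Wiberg bond orders in the IAO basis, at B3LYP-D3(BJ)/ma-def2-SVP (with p functions on hydrogen). How far have the two bonds come at the saddle point? The structure there carries a bond order of 0.30 for N1-C3 at the transition state and a bond order of 0.52 for C3-Br8. N1-C3 stands at 31% of its change in bond order, and C3-Br8 stands at 45% of its change in bond order. The two forming and breaking bonds have made 38% of their change in bond order on average. The blind forecast that the transition state would be central does not hold: this is an early transition state.

The charges are the next thing to read. The calculation sets -0.23 e on N1 at the reactant end of the path beside -0.11 e on N1 at the transition state. For the bromine it sets -0.07 e on Br8 at the reactant end of the path beside -0.48 e on Br8 at the transition state. Partner A has given up 0.34 e of charge at the transition state, and partner B has taken up 0.34 e of charge at the transition state. Among the frontier orbitals, the gap from the HOMO of partner B to the LUMO of partner A at B3LYP-D3(BJ)/ma-def2-SVP (with p functions on hydrogen), 7.5 eV, is larger than the gap from the HOMO of partner A to the LUMO of partner B at B3LYP-D3(BJ)/ma-def2-SVP (with p functions on hydrogen), 4.1 eV.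

Energies come next: what follows is free energy (low modes after Grimme, 1 atm) at ωB97M-V/def2-TZVP on geometries from B3LYP-D3(BJ)/ma-def2-SVP (with p functions on hydrogen) in a conductor-like polarizable continuum model of acetonitrile wherever nothing else is named, with each barrier counted from the complex of the two partners; the geometries were optimised in that medium too. The 0.5 kcal/mol of electronic energy to distort partner A, the 19.1 kcal/mol of electronic energy to distort partner B and the electronic interaction energy of -17.1 kcal/mol between them add up to the barrier of 2.5 kcal/mol in electronic energy above the separated molecules at B3LYP-D3(BJ)/ma-def2-SVP (with p functions on hydrogen) in a conductor-like polarizable continuum model of acetonitrile. Across the step the calculation gives a reaction energy of -18.8 kcal/mol in free energy (low modes after Grimme, 1 atm) between the minima at the two ends of the path at ωB97M-V/def2-TZVP//B3LYP-D3(BJ)/ma-def2-SVP (with p functions on hydrogen) in a conductor-like polarizable continuum model of acetonitrile. The climb itself comes out as a barrier of 16.2 kcal/mol in free energy (low modes after Grimme, 1 atm) above the complex of the two partners at ωB97M-V/def2-TZVP//B3LYP-D3(BJ)/ma-def2-SVP (with p functions on hydrogen) in a conductor-like polarizable continuum model of acetonitrile. The blind forecast of 17.0 kcal/mol for the barrier in free energy (low modes after Grimme, 1 atm) above the complex of the two partners at ωB97M-V/def2-TZVP//B3LYP-D3(BJ)/ma-def2-SVP (with p functions on hydrogen) in a conductor-like polarizable continuum model of acetonitrile came out 0.8 kcal/mol too high, which counts as a hit.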